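`O=c1o[cH:2][cH:3][cH:7][c:6]1Cl.Br[C:9]#[CH:5]`

Chlorine sits on C6 and bromine on C9 in the reaction as drawn: `O=c1o[cH:2][cH:3][cH:7][c:6]1Cl.Br[C:9]#[CH:5]>>O=C1O[C@H:2]2[CH:3]=[CH:7][C@:6]1(Cl)[C:9](Br)=[CH:5]2`. As drawn, from left to right, this step is a Diels-Alder reaction of a 2-pyrone with an alkyne. The left side holds two molecules. One is the pyrone, a ring that holds an oxygen and a carbonyl carbon attached to that oxygen. The other is the alkyne, a chain of two carbons with bromine on C9 and hydrogen on C5. On the pyrone, the reacting atom C6 carries the chlorine and is attached to the carbonyl carbon, and the reacting atom C2 carries a hydrogen and is attached to the ring oxygen. The right side holds one molecule, a bicycle with C2 and C6 as its bridgeheads. Two bonds form: C6-C9 joins the chlorine-bearing carbon to the bromine-bearing carbon, and C2-C5 joins the oxygen-bearing carbon to the hydrogen-bearing end of the alkyne. The drawing shows no bond broken outright. In the old ring, C6-C7 drops to a single bond, C3-C2 drops to a single bond, and C7-C3 rises to a double bond. The alkyne's triple bond is gone: C9-C5 is drawn as a double bond on the right. C2 and C6 are both drawn as stereocentres in the product. The level is B3LYP-D3(BJ)/def2-SVP in the gas phase, for geometries and harmonic frequencies too; the two reaction energies told here are taken between the separate, relaxed molecules of the two sides, as the product side's energy less the reactant side's; in this class two molecules become one. For this step the calculation gives a reaction energy of -39.6 kcal/mol in electronic energy and of -36.1 kcal/mol with zero-point energy: its correction is +3.5 kcal/mol. Every vibration keeps some energy even at absolute zero, its zero-point energy; two molecules end as one, so free motion has turned into further vibrations, and the product side holds more zero-point energy. Class aside, over 22,029 computed steps in which two molecules become one, none larger than 28 non-hydrogen atoms, the median correction is +4.5 kcal/mol, four in five from +3.4 kcal/mol to +5.6 kcal/mol; a step of an unknown class can go by this: add 4.5 kcal/mol to its electronic reaction energy, give or take 1.1 kcal/mol. That margin comes from the classes counted, most of them cycloadditions, and holds less often outside them. In this one class 389 steps are counted: median correction +4.1 kcal/mol, four fifths of them between +3.7 kcal/mol and +4.6 kcal/mol; this step lies under that range. To estimate the reaction energy with zero-point energy of a further step of this class, add 4.1 kcal/mol to its electronic reaction energy and allow 0.5 kcal/mol, that range's farthest reach from its median; the two margins come from how far the corrections scatter; the error of the level itself is in neither. The coarser rule, worked on this step, gives -35.1 kcal/mol where the calculation has -36.1 kcal/mol: 1.0 kcal/mol apart, inside the coarser rule's margin of 1.1 kcal/mol. By the class's median, -39.6 kcal/mol plus 4.1 kcal/mol, the estimate for this step is -35.5 kcal/mol: a gap of 0.6 kcal/mol to the computed -36.1 kcal/mol, outside the class's margin of 0.5 kcal/mol; of the two the class's rule lands nearer.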